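Both reactions start from a four-membered ring with one nitrogen, a carbon-nitrogen double bond and a methyl group on the ring carbon next to that nitrogen, and both end in an open chain. For the acetoxymethyl member the step is written `CC(=O)OC[C:8]1=[N:6][C@H:9](C)[CH2:2]1>>CC(=O)OC[C:8](/[N:6]=[CH:9]\C)=[CH2:2]`, and for the cyanomethyl member `C[C@@H:9]1[CH2:2][C:8](CC#N)=[N:6]1>>C/[CH:9]=[N:6]\[C:8](CC#N)=[CH2:2]`. The ring bond C2-C9 breaks, C8-N6 drops to a single bond, C2-C8 rises to a double bond and N6-C9 rises to a double bond. The one change sits on C8: an acetoxymethyl group in `CC(=O)OC[C:8]1=[N:6][C@H:9](C)[CH2:2]1`, a cyanomethyl group in `C[C@@H:9]1[CH2:2][C:8](CC#N)=[N:6]1`. C8 neither gains nor loses a neighbour, yet it stands next to C2, an end of the breaking bond, and its own bonds to N6 and C2 are among those that change. How high is the barrier in each member? What does the breaking bond look like at each transition state? Where does each step end?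

For the energies that answer these questions, unless the sentence names something else, read every energy as electronic energy at ωB97M-V/def2-TZVP on geometries from B3LYP-D3(BJ)/def2-SVP in the gas phase and every barrier as measured from the reactant at its lowest located minimum. With the group on C8 exchanged, going from the cyanomethyl member to the acetoxymethyl member lowers the barrier in electronic energy above the reactant at its lowest located minimum at ωB97M-V/def2-TZVP//B3LYP-D3(BJ)/def2-SVP in the gas phase by 2.0 kcal/mol, from 42.0 kcal/mol to 40.0 kcal/mol.

Attention then moves to the transition states and to C2-C9, the bond that the drawing breaks. Here the bond orders are of Wiberg's kind, in the IAO basis, at B3LYP-D3(BJ)/def2-SVP. For this bond, the share of its change in bond order that C2-C9 has made at the transition state of the cyanomethyl member, 46%, and that at the transition state of the acetoxymethyl member, 46%, are about the same. As for the place on the path, the transition state is central in both members.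

The products are open chains, `[CH2:2]=[C:8](COC(C)=O)/[N:6]=[CH:9]\C` and `[CH2:2]=[C:8](CC#N)/[N:6]=[CH:9]\C`, in which C2 is a terminal methylene and N6 links C8 to C9. For the energy of the whole step, the reaction energy in electronic energy between the reactant and the product, each at its lowest located minimum at ωB97M-V/def2-TZVP//B3LYP-D3(BJ)/def2-SVP in the gas phase for the cyanomethyl member, -1.9 kcal/mol, and that for the acetoxymethyl member, -1.6 kcal/mol, are about the same. Back at the barriers, the barrier in electronic energy above the reactant at its lowest located minimum at B3LYP-D3(BJ)/def2-SVP in the gas phase for the cyanomethyl member, 38.5 kcal/mol, is higher than that for the acetoxymethyl member, 36.4 kcal/mol.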